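The ring of atoms in which the bonds change has five members at the saddle point, and the reaction that builds it is this one: `[N-:8]=[N+:6]=[O:1].CC(C)OC(=O)[CH:2]=[CH2:4]>>CC(C)OC(=O)[C@H:2]1[N:8]=[N:6][O:1][CH2:4]1`.

As drawn, from left to right, this step is a 1,3-dipolar cycloaddition of nitrous oxide to an alkene.

Nitrous oxide, `[N-:8]=[N+:6]=[O:1]`, is a chain of three atoms. N6 stands in the middle and carries a formal positive charge, N8 at one end carries a formal negative charge, and O1 at the other end bears no formal charge. As drawn, N6 holds a double bond to each of its two neighbours. The alkene is isopropyl acrylate, `[CH2:4]=[CH:2]C(=O)OC(C)C`. Its double bond joins C2 and C4. C2 bears one hydrogen and the ester group, attached through the carbonyl carbon, and the ester oxygen carries the isopropyl group. C4 is a methylene end with two hydrogens and no other substituent.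

The ends of the chain meet the alkene carbons in one particular way: O1 bonds to C4, the methylene end, and N8 bonds to C2, the carbon with the ester group. Two bonds form in this step, O1-C4 and N8-C2. O1-N6 drops to a single bond. C4-C2 drops to a single bond. N8-N6 is drawn as a double bond on both sides of the arrow. Every bond inside the ester group and the isopropyl group is drawn the same on both sides.

The product, `CC(C)OC(=O)[C@@H:2]1[CH2:4][O:1][N:6]=[N:8]1`, is a neutral ring with no formal charges. C2 now bears N8, the ester group and one hydrogen, and it is drawn as a single stereoisomer. C4 now bears O1 and its two hydrogens.

In this class two molecules meet at the saddle point; level, geometries and harmonic frequencies: B3LYP-D3(BJ)/def2-SVP; ideal gases, 298.15 K, 1 atm each; barriers count from the separated molecules.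

The Gibbs free energy of activation is the electronic barrier plus the changes in zero-point energy and thermal enthalpy, plus the entropy term, which is minus the temperature times the change in entropy.

In electronic energy 22.8 kcal/mol, in free energy 34.6 kcal/mol: this reaction's correction comes to +11.8 kcal/mol.

The entropy term alone comes to +11.5 kcal/mol: at the saddle point two molecules move as one unit, and free motion has turned into vibration.

Over 76 counted reactions of the class: a median of +12.0 kcal/mol, +11.7 kcal/mol to +12.3 kcal/mol for four in five; here it lies inside that range.

What to try on a further reaction of the class: add 12.0 kcal/mol, allow a margin of 0.3 kcal/mol; at least four cases in five stayed inside that.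

For this reaction the sum is 34.8 kcal/mol, the computed barrier 34.6 kcal/mol: a gap of 0.2 kcal/mol, inside the margin.

How often such an estimate holds was counted on some computed cases of the class; for further cases it may hold less often.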